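One bond has to be made and two broken in `O=[C:5]([CH:7]=[N+:2]=[N-:9])[CH2:1]CCc1ccccc1>>[N:9]#[N:2].O=[C:5]=[CH:7][CH2:1]CCc1ccccc1`: C1-C7 forms; C1-C5 and C7-N2 break. As drawn, from left to right, this step is a Wolff rearrangement. The reactant is a diazo ketone. Its carbonyl carbon C5 carries the oxygen, the carbon C7 and the methylene carbon C1. C7 carries one hydrogen and the diazo group, in which N2 bears the formal positive charge and N9 the formal negative charge. C1 opens a chain of three methylene groups that ends at a phenyl ring. There are two products. One is dinitrogen, made up of N2 and N9 and joined by a triple bond. The other is a ketene, in which C5-C7 rises to a double bond. In the ketene, C5 bears the oxygen and C7, with a double bond to each, and C7 bears its hydrogen and the chain through C1.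

On geometries from B3LYP-D3(BJ)/def2-SVP throughout: electronic energies in the gas phase, with barriers from the reactant at its lowest located minimum. This step's barrier reads 43.6 kcal/mol at B3LYP-D3(BJ)/def2-SVP and 38.0 kcal/mol at B3LYP-D3(BJ)/def2-TZVP, a move by -5.6 kcal/mol. That move has a median of -5.7 kcal/mol in its class (107 steps computed alike) and runs from -6.2 kcal/mol to -4.9 kcal/mol in eight of ten: this step lies inside that span. A next step of this class computed alike: its barrier at B3LYP-D3(BJ)/def2-SVP plus the class's median, give or take 0.8 kcal/mol, is what to expect at B3LYP-D3(BJ)/def2-TZVP: it held in eight of ten or more of these steps. This step's own barriers, 43.6 kcal/mol at B3LYP-D3(BJ)/def2-SVP and 38.0 kcal/mol at B3LYP-D3(BJ)/def2-TZVP, differ by 5.6 kcal/mol; adding the median gives 37.9 kcal/mol and leaves 0.1 kcal/mol: within the allowance. This step is itself among the 107 steps counted.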